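`C[C:9]#[N+:7][S-:1].CO/[CH:4]=[CH:6]/C=O>>CO[C@H:4]1[C:9](C)=[N:7][S:1][C@@H:6]1C=O`

`N#CC[C:9]#[N+:7][S-:1].CO/[CH:4]=[CH:6]/C=O>>CO[C@@H:4]1[C:9](CC#N)=[N:7][S:1][C@H:6]1C=O`

The two reactions drawn here belong to one class: read from left to right, each is a 1,3-dipolar cycloaddition of a nitrile sulfide to an alkene.

Both reactions share one alkene partner, whose double bond C4-C6 carries a methoxy group on C4 and an aldehyde group on C6. Both also share the reacting chain of the nitrile sulfide, which runs from C9 through N7 to S1: C9-N7 is drawn as a triple bond, with a formal positive charge on N7 and a formal negative charge on S1. In each reaction two bonds form, C9-C4 and S1-C6, and no bond is drawn as breaking. C4-C6 drops to a single bond, and C9-N7 is drawn as a double bond in the products. The one group that is changed sits directly on C9, an atom that gains a bond. The methyl member has a methyl group there; the cyanomethyl member has a cyanomethyl group, a methylene carbon bearing a cyano group. Each product is a neutral five-membered ring of three carbons, one nitrogen and one sulfur. Its ring atoms run S1, N7, C9, C4, C6 and back to S1. The varied group stays on C9, the methoxy group on C4 and the aldehyde group on C6.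

Which barrier is the lower is said only for gaps over 1.0 kcal/mol; both kinds of energy are asked on one set of geometries, optimised at B3LYP-D3(BJ)/def2-SVP, with the harmonic frequencies from there; all barriers here come from one level, B3LYP-D3(BJ)/def2-SVP, in the gas phase; either member's barrier starts from the separated molecules; for the free energies every molecule counts as an ideal gas at 1 atm and 298.15 K; the free energy, unlike the electronic energy, counts that two separate molecules give up free motion to reach one saddle point. The methyl member comes to a barrier of 5.8 kcal/mol in electronic energy, the cyanomethyl member to one of 2.4 kcal/mol, a gap of 3.4 kcal/mol with the cyanomethyl member as the lower. In free energy one finds a barrier of 18.6 kcal/mol for the methyl member and of 16.2 kcal/mol for the cyanomethyl member, a gap of 2.4 kcal/mol with the cyanomethyl member as the lower. The change from electronic energy to free energy moves the methyl member's barrier by +12.8 kcal/mol and the cyanomethyl member's by +13.8 kcal/mol; the gap between the two, counted as the cyanomethyl member's barrier less the methyl member's, changes from -3.4 kcal/mol to -2.4 kcal/mol, by 1.0 kcal/mol. With 522 pairs of 364 reactions of this class counted, barriers move by 13.0 kcal/mol in the median, gaps by 0.5 kcal/mol, each taken without its sign; in eight of ten pairs the gap moves by 1.0 kcal/mol at most; 284 of the pairs have a gap that is called in electronic energy: in free energy the order is kept in 229 of these, turned round in 1 and too close to call in 54; this pair is among those counted. Where a further pair of the class comes in, carry the gap over from electronic energy to free energy unchanged and allow 1.0 kcal/mol, which covers eight cases of ten; the barriers themselves move at least twice as far: 13.0 kcal/mol in the median against 0.5 kcal/mol; how true the harmonic treatment is lies outside these numbers. Worked on this pair: a move of 1.0 kcal/mol, within the 1.0 kcal/mol that eight of ten keep; the pair's order holds: the cyanomethyl member has the lower barrier in electronic energy and in free energy.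

How often such an estimate holds was counted on some computed cases of the class; for further cases it may hold less often.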